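Question: for the rearrangement `CO[C:1](=[CH2:3])[O:8][CH2:9][C:2](C1CC1)=[CH2:7]>>CO[C:1]([CH2:3][CH2:7][C:2](C1CC1)=[CH2:9])=[O:8]`, what did a forecaster who saw only the structures say about the barrier, the lengths of the two changing bonds and the position of the transition state, and what does the calculation return for each item?

On seeing the structures, the forecaster thought of a sigmatropic shift running in one step through a cyclic array. The drawn structures give the frame for this. In the reactant `CO[C:1](=[CH2:3])[O:8][CH2:9][C:2](C1CC1)=[CH2:7]`, C1 carries a methoxy group, the methylene end C3 and the oxygen O8. O8 is joined to C9, C9 to C2, and C2 bears a cyclopropyl group and the methylene end C7. In the product `CO[C:1]([CH2:3][CH2:7][C:2](C1CC1)=[CH2:9])=[O:8]`, C3-C7 is a new bond and O8-C9 is lost. C1-O8 rises to a double bond, and so does C9-C2. C3-C1 drops to a single bond, and C2-C7 does likewise. The reacting atoms C1, C3, C7, C2, C9 and O8 make up a ring of six atoms at the transition state, in a chair shape.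

The forecaster reasoned that the methoxy group on C1 would matter above all. It reasoned that negative charge would collect at O8 as the bond to C9 stretches, and that the second oxygen on C1 would support the carbonyl group in the making. To the forecaster, this support should push the carbon-oxygen cleavage on and should bring the barrier below that of a plain allyl vinyl ether. The cyclopropyl group on C2 was expected to trim the barrier slightly, since the forecaster judged that bonding at this position would change only mildly. For the geometry, the forecaster pictured a carbon-oxygen bond already stretched and a carbon-carbon contact that would still be long. The forecaster assumed that the bond orders would change in balance, and it thought that the gain from the new carbonyl group would shift the structure only mildly. The transition state was therefore guessed to be central.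

Now to the calculation, beginning with the geometry. The optimised saddle point has a single imaginary frequency of 488i cm-1. For the carbon-carbon contact it shows a C3-C7 distance of 2.47 Å at the transition state, and the same contact ends as a C3-C7 distance of 1.54 Å at the product end of the path. On this length, the blind forecast of 2.28 Å for C3-C7 at the transition state was 0.19 Å too short. The carbon-oxygen bond starts from an O8-C9 distance of 1.44 Å at the reactant end of the path and reaches an O8-C9 distance of 1.86 Å at the transition state. The forecast of 1.98 Å for O8-C9 was 0.12 Å too long, which counts as a hit.

Next, the height of the saddle point. As a convention, energies are given in free energy (harmonic, 1 M) at ωB97M-V/def2-TZVP//B3LYP-D3(BJ)/def2-SVP in the gas phase, unless something else is named, and a barrier is counted from the reactant at its lowest located minimum. The climb comes out as a 24.6 kcal/mol barrier in free energy (harmonic, 1 M) above the reactant at its lowest located minimum at ωB97M-V/def2-TZVP//B3LYP-D3(BJ)/def2-SVP in the gas phase. Regarding that height, the blind forecast of 25.0 kcal/mol for the barrier in free energy (harmonic, 1 M) above the reactant at its lowest located minimum at ωB97M-V/def2-TZVP//B3LYP-D3(BJ)/def2-SVP in the gas phase was 0.4 kcal/mol too high, which counts as a hit. The step as a whole closes with a -35.9 kcal/mol reaction energy in free energy (harmonic, 1 M) between the separate, relaxed molecules of the two sides at ωB97M-V/def2-TZVP//B3LYP-D3(BJ)/def2-SVP in the gas phase.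

What remains is how far the bonds have come at the saddle point. For what follows, the charges are IAO charges and the bond orders are of Wiberg's kind, in the IAO basis, at B3LYP-D3(BJ)/def2-SVP. Among the two bonds that form and break, the computed structure has C3-C7 with a bond order of 0.25 at the transition state and O8-C9 with a bond order of 0.49. In terms of progress, C3-C7 has made 25% of its change in bond order, while O8-C9 has made 46% of its change in bond order. The change in these two bond orders is thus less balanced than the forecaster assumed, with the breaking bond ahead. The four bonds that only change their order can be read in pairs. The computed values are C1-O8 with a bond order of 1.30 and C9-C2 with a bond order of 1.29. Their counterparts are C3-C1 with a bond order of 1.51 and C2-C7 with a bond order of 1.57. The whole set yields a synchronicity of 0.71 at the transition state. On average the two forming and breaking bonds stand at 36% of their change in bond order at the transition state. As to where the saddle point lies along the path, the blind forecast that the transition state would be central does not hold: the transition state is early.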